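Bonds to make in `C1CC[CH:2]=[N+:9]([O-:3])C1.C/[CH:4]=[N:1]/C>>C[C@H:4]1[O:3][N:9]2CCCC[C@@H:2]2[N:1]1C`: C2-N1 and O3-C4. No drawn bond breaks outright, but C2-N9 drops to a single bond, and N1-C4 drops to a single bond. Reading the atoms: `[O-:3][N+:9]1=[CH:2]CCCC1` has a six-membered ring holding N9, which carries the formal positive charge and is bonded to O3, which carries the formal negative charge. C2 is the ring carbon double-bonded to N9. In `C/[CH:4]=[N:1]/C`, C4 and N1 each bear a methyl group. In `C[C@H:4]1[O:3][N:9]2CCCC[C@@H:2]2[N:1]1C`, C2, N1, C4, O3 and N9 make a five-membered ring that shares C2-N9 with the six-membered ring.

The step drawn here, read from left to right, is a 1,3-dipolar cycloaddition of a nitrone to an imine.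

The saddle point here is the exo one, and it was optimised, along with the minima on both sides, at B3LYP-D3(BJ)/def2-SVP. Every other level in these notes is a single point on those same geometries. Open questions for later me: how high is the saddle point above the separated molecules at each level? How far apart do the levels put it? And what does each level say about the reaction energy?

Now the energies. Unless something else is named, barriers are counted from the separated molecules and given in electronic energy, in the gas phase, at B3LYP-D3(BJ)/def2-SVP. Shifts go down here before any barrier. Same functional, new basis set: in electronic energy in the gas phase, the change from B3LYP-D3(BJ)/def2-SVP to B3LYP-D3(BJ)/def2-TZVP//B3LYP-D3(BJ)/def2-SVP raises the barrier, counted from the separated molecules, by 5.7 kcal/mol. Next comes a change of functional, taken in two basis sets. With the first of that pair, in electronic energy in the gas phase, the change from B3LYP-D3(BJ)/def2-SVP to M06-2X/6-311+G(d,p)//B3LYP-D3(BJ)/def2-SVP raises the barrier, counted from the separated molecules, by 2.9 kcal/mol. With the second, in electronic energy in the gas phase, the change from B3LYP-D3(BJ)/def2-SVP to M06-2X/6-31G(d)//B3LYP-D3(BJ)/def2-SVP moves the barrier, counted from the separated molecules, by 0.5 kcal/mol: the two values count as about the same. A third functional closes the round: in electronic energy in the gas phase, the change from B3LYP-D3(BJ)/def2-SVP to ωB97X-D/6-311+G(d,p)//B3LYP-D3(BJ)/def2-SVP raises the barrier, counted from the separated molecules, by 4.4 kcal/mol.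

Now the barriers themselves, in the same order of levels, with the geometry's own level at the head. That level has a barrier of 4.4 kcal/mol in electronic energy above the separated molecules at B3LYP-D3(BJ)/def2-SVP in the gas phase. The single point with the new basis set has a barrier of 10.1 kcal/mol in electronic energy above the separated molecules at B3LYP-D3(BJ)/def2-TZVP//B3LYP-D3(BJ)/def2-SVP in the gas phase. The first level of the second functional has a barrier of 7.3 kcal/mol in electronic energy above the separated molecules at M06-2X/6-311+G(d,p)//B3LYP-D3(BJ)/def2-SVP in the gas phase. Its partner in the pair has a barrier of 4.9 kcal/mol in electronic energy above the separated molecules at M06-2X/6-31G(d)//B3LYP-D3(BJ)/def2-SVP in the gas phase. The third functional has a barrier of 8.8 kcal/mol in electronic energy above the separated molecules at ωB97X-D/6-311+G(d,p)//B3LYP-D3(BJ)/def2-SVP in the gas phase.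

Last, the two ends of the path, on the same geometries and in the same order. The geometry's own level has a -21.9 kcal/mol reaction energy in electronic energy between the separate, relaxed molecules of the two sides at B3LYP-D3(BJ)/def2-SVP in the gas phase. The new basis set has a -13.6 kcal/mol reaction energy in electronic energy between the separate, relaxed molecules of the two sides at B3LYP-D3(BJ)/def2-TZVP//B3LYP-D3(BJ)/def2-SVP in the gas phase. The second functional's pair has, in turn, a -26.3 kcal/mol reaction energy in electronic energy between the separate, relaxed molecules of the two sides at M06-2X/6-311+G(d,p)//B3LYP-D3(BJ)/def2-SVP in the gas phase. Its other member has a -31.4 kcal/mol reaction energy in electronic energy between the separate, relaxed molecules of the two sides at M06-2X/6-31G(d)//B3LYP-D3(BJ)/def2-SVP in the gas phase. The third functional has a -22.9 kcal/mol reaction energy in electronic energy between the separate, relaxed molecules of the two sides at ωB97X-D/6-311+G(d,p)//B3LYP-D3(BJ)/def2-SVP in the gas phase.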